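Shown the step `C(c1cc(nc(/N=C(/Nc2ccc(Cl)c(c2)Cl)N)n1)Nc1cc(C[N:2](CC(C)C)CCC[CH2:1][Br:5])c(O)cc1)(F)(F)F>>c1(nc(/N=C(/Nc2cc(c(cc2)Cl)Cl)N)nc(c1)Nc1ccc(O)c(c1)C[N+:2]1(CC(C)C)[CH2:1]CCC1)C(F)(F)F.[Br-:5]`, the forecaster thought the main difficulty would lie in the gas phase. The change drawn is a ring closure in which an amine displaces bromide from its own chain.

N2 carries an isobutyl group, a methylene link to a phenol ring, and a four-carbon chain that ends in C1 with Br5 attached. The hydroxyl group stands ortho to that methylene link, and the same ring carries, through an amino link, a pyrimidine ring with a trifluoromethyl group. N2-C1 forms and C1-Br5 breaks. The product holds a five-membered ring around a positively charged nitrogen, and bromide leaves as an anion.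

The forecaster reasoned that a neutral molecule would have to separate charge into an ammonium centre and a bromide ion in the gas phase. It expected the transition state to be late and strongly polar. The forecaster judged bromide a good leaving group on a primary carbon. It thought the nitrogen fairly electron-rich and polarisable. The large molecule might also help the departing bromide through its polarisability. The forecaster thought the phenol hydroxyl group might tie up the nitrogen lone pair in the reactant, and that this contact would have to weaken at the transition state. It weighed these effects against one another to reach a single figure for the barrier. The forecaster reasoned that a late transition state would have C1-Br5 stretched beyond its normal length; it expected N2-C1 to be fairly short there.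

Both geometries and energies were produced by OrbMol v2 (a neural network potential). Barriers count from the minimum on the reactant side, as gas-phase electronic energy.

For this ring closure the calculation arrives at a barrier of 21.2 kcal/mol. The blind guess of 23.0 kcal/mol for the barrier proved 1.8 kcal/mol too high. For the overall step, the computed energies give a -12.0 kcal/mol reaction energy, between the minima at either end, where the products lie together as an ion pair. A single initial conformer stands behind the barrier.

The geometry and bonding of the transition state come next. Wiberg bond orders come from GFN2-xTB. The transition state carries an N2-C1 bond order of 0.28 at the transition state alongside a C1-Br5 bond order of 0.57. These bond orders put the transition state earlier than the forecaster expected.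

The bond to bromine can now be traced across the structures. The reactant has C1-Br5 of length 1.96 Å at the reactant end, and the optimised transition state has C1-Br5 at 2.48 Å in the transition state. The forecast of 2.55 Å for C1-Br5 lay 0.07 Å too long.

On the nitrogen side, the product has N2-C1 measuring 1.53 Å in the path's last minimum, and the transition state has N2-C1 of length 2.17 Å at the transition state. The guess of 2.05 Å for N2-C1 was 0.12 Å too short. The potential stands in for ωB97M-V/def2-TZVPD.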